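In `O=[S@:2]1[O:6][CH2:4][CH:7]=[CH:8][C@H:9]1c1ccc(Cl)cc1>>O=[S:2]=[O:6].Clc1ccc(/[CH:9]=[CH:8]/[CH:7]=[CH2:4])cc1`, the bonds that have to break are C9-S2 and C4-O6. The step drawn here, read from left to right, is a retro-hetero-Diels-Alder loss of sulfur dioxide from a sultine to a diene. The reactant is a ring of six atoms, S2, O6, C4, C7, C8 and C9, with a carbon-carbon double bond between C7 and C8 and an exocyclic oxygen on S2. C9 carries a para-chlorophenyl group and one hydrogen, and C4 is a methylene group; these two are the saturated carbons of the ring, and each holds one of the bonds that break. S2 and C9 are stereocentres as drawn. Loss of C9-S2 and C4-O6 cuts the ring into two fragments, one of S2 and O6, the other of C4, C7, C8 and C9. The product side holds two molecules. One is sulfur dioxide, with S2 bonded to O6 and to the exocyclic oxygen. The other is an open-chain diene, with the para-chlorophenyl group at C9 and a terminal methylene at C4. O6-S2 rises to a double bond. C9-C8 and C7-C4 each rise to a double bond, and C8-C7 drops to a single bond. The double bond C9-C8 is drawn trans. Throughout this class one molecule becomes two; both reaction energies are differences between the separate, relaxed molecules of the two sides, product side less reactant side; the geometries, the harmonic frequencies and the energies all come from one level, B3LYP-D3(BJ)/def2-SVP in the gas phase; 298.15 K, every species an ideal gas at 1 atm. This step has an electronic reaction energy of 11.7 kcal/mol; in free energy it stands at -4.9 kcal/mol: a correction of -16.6 kcal/mol. One molecule ends as two, so vibration has turned into free motion: the entropy term alone comes to -14.4 kcal/mol; the rest of the correction, -2.2 kcal/mol, is zero-point energy and thermal enthalpy. Across all classes, over 8,144 computed steps in which one molecule becomes two (none larger than 24 non-hydrogen atoms), around a median of -15.1 kcal/mol, four in five of the corrections lie from -17.1 kcal/mol to -13.3 kcal/mol; without a class to go by, the estimate is the electronic reaction energy less 15.1 kcal/mol, give or take 2.0 kcal/mol. The margin is too narrow for some kinds of splitting, though, which take off about 18 kcal/mol. Narrowed to this class (326 counted steps) the median correction is -16.3 kcal/mol and four in five fall between -17.0 kcal/mol and -15.7 kcal/mol; this step's own correction lies inside that range. Knowing the class sharpens the estimate: take 16.3 kcal/mol off the electronic reaction energy of a further step to reach the one in free energy, margin 0.7 kcal/mol, that range's farthest reach from its median; the margins told here describe the correction's spread, not the reaction energy's accuracy. For this step the coarser estimate is -3.4 kcal/mol, the computed value -4.9 kcal/mol: 1.5 kcal/mol away, inside the coarser rule's margin of 2.0 kcal/mol. By the class's median, 11.7 kcal/mol less 16.3 kcal/mol, the estimate for this step is -4.6 kcal/mol: a gap of 0.3 kcal/mol to the computed -4.9 kcal/mol, inside the class's margin of 0.7 kcal/mol; the nearer estimate is the class's. Oxidised sulfur needs a larger basis than def2-SVP. With the geometries unchanged, a better level, ωB97M-V/def2-TZVP, gives this step an electronic reaction energy of +6.4 kcal/mol.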